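`C[N-:5][N+:8]#[C:1]C(F)(F)F.N#CC[CH:9]=[CH2:3]`

Student: If I quote a barrier for this cycloaddition, how far does the number depend on the level that I name with it?

Tutor: Start with the ring in which the bonds change. At the saddle point the reacting atoms C1, N8, N5, C9 and C3 form a ring of five atoms. Three of them come from `C[N-:5][N+:8]#[C:1]C(F)(F)F`. There C1 carries the trifluoromethyl group, N8 bears the formal positive charge, and N5 bears the formal negative charge and a methyl group. The other two come from `N#CC[CH:9]=[CH2:3]`, where C3 is the methylene end of the alkene and C9 carries the cyanomethyl group.

Read the drawn structures forward. C1-C3 forms and N5-C9 forms, two new bonds in the same step. The triple bond C1-N8 becomes a double bond, and C3-C9 drops to a single bond. What results is `C[N:5]1[N:8]=[C:1](C(F)(F)F)[CH2:3][C@H:9]1CC#N`, in which C9 has become a stereocentre next to N5.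

The saddle point and the minima on both sides were optimised at B3LYP-D3(BJ)/def2-SVP in the gas phase. The other levels are single points on those geometries. Two questions are open. How high is the barrier at each level? And what does each level give for the reaction energy?

A convention comes before any energy: barriers are counted from the separated molecules; unless something else is named they are given in electronic energy, in the gas phase, at B3LYP-D3(BJ)/def2-SVP.

As for the barriers, on the geometries optimised at B3LYP-D3(BJ)/def2-SVP, the saddle point's and those of the minima on both sides, the barrier in electronic energy above the separated molecules in the gas phase comes to 0.3 kcal/mol at B3LYP-D3(BJ)/def2-SVP, 7.3 kcal/mol at B3LYP/6-31G(d) and 5.6 kcal/mol at ωB97M-V/def2-TZVP.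

Now the reaction energies, taken in the same order of levels. For the geometry's own level the result is a -70.8 kcal/mol reaction energy in electronic energy between the separate, relaxed molecules of the two sides at B3LYP-D3(BJ)/def2-SVP in the gas phase. The next single point yields a -64.3 kcal/mol reaction energy in electronic energy between the separate, relaxed molecules of the two sides at B3LYP/6-31G(d)//B3LYP-D3(BJ)/def2-SVP in the gas phase. The remaining one comes to a -74.5 kcal/mol reaction energy in electronic energy between the separate, relaxed molecules of the two sides at ωB97M-V/def2-TZVP//B3LYP-D3(BJ)/def2-SVP in the gas phase.

What is left is the distance of each single-point barrier from the barrier at the geometry's own level. For one of them, in electronic energy in the gas phase, the change from B3LYP-D3(BJ)/def2-SVP to B3LYP/6-31G(d)//B3LYP-D3(BJ)/def2-SVP raises the barrier, counted from the separated molecules, by 7.0 kcal/mol. For the other, in electronic energy in the gas phase, the change from B3LYP-D3(BJ)/def2-SVP to ωB97M-V/def2-TZVP//B3LYP-D3(BJ)/def2-SVP raises the barrier, counted from the separated molecules, by 5.4 kcal/mol.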